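The question is which bonds change between the labelled atoms in the step `C[C:6](Cl)=[C:7]=O.CCC(C)=[C:3]=[O:4]>>CC/C(C)=[C:3]1\[C@:6](C)(Cl)[C:7](=O)[O:4]1`, and what barrier the calculation assigns to it. C6 of the first ketene carries a methyl group and a chlorine atom, and a double bond joins it to C7, which is double-bonded in turn to an unlabelled oxygen atom. In the second ketene, C3 is double-bonded to O4 on one side and, on the other, to a carbon atom that bears a methyl group and an ethyl group. As drawn, from left to right, this step is a [2+2] cycloaddition of two ketenes to a 4-alkylidene beta-lactone (the diketene type).

Two bonds form, and each joins one ketene to the other. C6-C3 is a new carbon-carbon bond between the substituted end of the first ketene and the middle carbon of the second. C7-O4 is a new carbon-oxygen bond between the middle carbon of the first ketene and the oxygen atom of the second. Each ketene also gives up one of its two double bonds: C6-C7 drops to a single bond, and C3-O4 drops to a single bond.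

The product holds a new four-membered ring of C3, C6, C7 and O4. C6 now bears the methyl group, the chlorine atom, C3 and C7, and it is drawn as a stereocentre. C7 bears a carbonyl oxygen outside the ring, and C3 bears a double bond outside the ring to the carbon with the methyl and ethyl groups, drawn with a defined geometry.

Gas phase, electronic energies, barriers from the separated molecules; the geometries come from B3LYP-D3(BJ)/def2-SVP. 25.4 kcal/mol at B3LYP/def2-SVP, 17.5 kcal/mol at B3LYP-D3(BJ)/def2-SVP: this step's barrier moves by -7.9 kcal/mol between the two. For that change the class's median is -6.1 kcal/mol over 266 steps computed alike; eight of ten lie between -7.6 kcal/mol and -4.8 kcal/mol; this step lies under the lower end of that span. The barrier at B3LYP/def2-SVP with the class's median added came within 1.5 kcal/mol of the barrier at B3LYP-D3(BJ)/def2-SVP in eight of ten or more of these steps: allow for as much on a next step of the class. For this step the sum is 19.3 kcal/mol and the barrier at B3LYP-D3(BJ)/def2-SVP 17.5 kcal/mol: 1.8 kcal/mol apart, outside the allowance.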